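Look first at what sits on the reacting atoms. The diene `CCC[C:9]([CH:2]=[CH2:8])=[CH2:1]` carries a propyl chain on C9, while C2 bears only hydrogen, and C8 and C1 are the two methylene ends. In the second molecule, `N#C/[CH:3]=[CH:6]/Cl`, the cyano group stands on C3 and the chlorine on C6, on opposite sides of the double bond. Which bonds must change? C8-C3 forms and C1-C6 forms. C2-C9 rises to a double bond. C8-C2 drops to a single bond, C9-C1 drops to a single bond, and C3-C6 drops to a single bond. The product is the cyclohexene `CCCC1=CC[C@H](C#N)[C@@H](Cl)C1`. At the transition state the reacting atoms form a ring of six atoms, and the approach treated is the exo one.

What would you expect from the structures alone? The forecaster reasoned that the cyano group pulls electrons and makes its molecule the accepting side. It thought the chlorine would help little and that the propyl chain should be a weak donor. With a single activating group, the forecaster expected a barrier of middling height. For the reaction energy, the forecaster argued that trading two pi bonds for two sigma bonds should release much energy, and it thought the neighbouring chlorine and cyano group would take a little of that back.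

Now you need an energy, and a convention with it: what follows is electronic energy at ωB97M-V/def2-TZVP on geometries from B3LYP-D3(BJ)/def2-SVP in the gas phase wherever nothing else is named, with each barrier counted from the separated molecules. The saddle point then stands at a barrier in electronic energy above the separated molecules at ωB97M-V/def2-TZVP//B3LYP-D3(BJ)/def2-SVP in the gas phase that comes to 18.6 kcal/mol. On that height, the blind forecast of 19.0 kcal/mol for the barrier in electronic energy above the separated molecules at ωB97M-V/def2-TZVP//B3LYP-D3(BJ)/def2-SVP in the gas phase was 0.4 kcal/mol too high, which counts as a hit. The calculation finds a -51.0 kcal/mol reaction energy in electronic energy between the separate, relaxed molecules of the two sides at ωB97M-V/def2-TZVP//B3LYP-D3(BJ)/def2-SVP in the gas phase. The blind forecast of -38.0 kcal/mol for the reaction energy in electronic energy between the separate, relaxed molecules of the two sides at ωB97M-V/def2-TZVP//B3LYP-D3(BJ)/def2-SVP in the gas phase was 13.0 kcal/mol too high.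

Is that the only barrier you can quote for this saddle point? Walk through the kinds of energy. To begin, going from electronic energy to electronic energy with zero-point energy at B3LYP-D3(BJ)/def2-SVP in the gas phase raises the barrier, counted from the separated molecules, by 1.4 kcal/mol. Next, going from electronic energy to enthalpy at B3LYP-D3(BJ)/def2-SVP in the gas phase moves the barrier, counted from the separated molecules, by 0.7 kcal/mol, which counts as about the same. Then comes the step to free energy: going from electronic energy to free energy (harmonic, 1 atm) at B3LYP-D3(BJ)/def2-SVP in the gas phase raises the barrier, counted from the separated molecules, by 14.2 kcal/mol. What is a standard state? It is the agreed reference amount at which every species is taken, a fixed pressure for gases and, for dissolved species, a concentration of one mole per litre. With that other reference, going from electronic energy to free energy (harmonic, 1 M) at B3LYP-D3(BJ)/def2-SVP in the gas phase raises the barrier, counted from the separated molecules, by 12.3 kcal/mol. Treat the low modes differently and you obtain a barrier in free energy (low modes after Grimme, 1 atm) above the separated molecules at ωB97M-V/def2-TZVP//B3LYP-D3(BJ)/def2-SVP in the gas phase that comes to 33.7 kcal/mol.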